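Begin at the reactant end of the path, before any bond has started to change. Take the step as drawn, reactant on the left and products on the right: `CC(=O)[C:9]1=[CH:2][C@H:7](C)[C:4](=O)[O:8][CH2:3]1>>CC(=O)[C:9](/[CH:2]=[CH:7]/C)=[CH2:3].O=[C:4]=[O:8]`. As drawn, from left to right, this step is a retro-hetero-Diels-Alder loss of carbon dioxide from a 3,6-dihydro-2-pyranone to a diene.

What do you have at this end of the path? You have one molecule, `CC(=O)[C:9]1=[CH:2][C@H:7](C)[C:4](=O)[O:8][CH2:3]1`, with a ring of six atoms: five carbons and one oxygen. Walk round it with the labels. C9 is double-bonded to C2. C2 is joined to C7, C7 to the carbonyl carbon C4, C4 to the ring oxygen O8, O8 to the methylene carbon C3, and C3 back to C9. So the ring holds an ester group, made up of C4, its carbonyl oxygen and O8, and one carbon-carbon double bond, C2-C9.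

What sits on the reacting atoms? C9 carries an acetyl group. C2 bears one hydrogen. C7 bears a methyl group and one hydrogen, is a stereocentre as drawn, and stands right next to the ester carbonyl carbon C4. C3 bears two hydrogens and stands between O8 and C9.

Which bonds change? Two bonds break, C7-C4 and C3-O8, and the ring falls into two fragments. No bond forms between atoms that were apart in the reactant. Four bonds change their order instead. C7-C2 rises to a double bond. C9-C3 rises to a double bond. O8-C4 rises to a double bond. C2-C9 drops to a single bond.

What comes out at the far end? Two molecules. One is carbon dioxide, `O=[C:4]=[O:8]`, built from C4, O8 and the carbonyl oxygen of C4. The other is the diene `[CH2:3]=[C:9](/[CH:2]=[CH:7]/C)C(C)=O`. Read along its chain: C3 is now a methylene end, double-bonded to C9. C9 still carries the acetyl group and is joined by a single bond to C2. C2 is double-bonded to C7, and C7 still carries the methyl group, drawn trans to C9 across that bond. C7 is no longer a stereocentre. The acetyl group and the methyl group keep all their own bonds as drawn.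

A bond's progress is the share made of its change in Wiberg bond order from end to end of the path; the energies, electronic, in the gas phase, at B3LYP-D3(BJ)/def2-SVP, count from the minimum at the reactant end of the path. 36.6 kcal/mol is the barrier, -2.2 kcal/mol the reaction energy. The saddle point has C7-C4 at 1.88 Å (bond order 0.52) and C3-O8 at 2.06 Å (bond order 0.33). 55%: so far, on the mean, the two breaking bonds have come at the saddle point; over 409 steps of the class, computed alike, the median is 53%, and the middle eight tenths run from 50% to 56%: this step lies at the upper edge of that span, within a point of its end. Up to a reaction energy of -0.4 kcal/mol, their median, these steps make up the half with the lower reaction energies, with saddle points at a median of 53%; the other half at 54%: within a point of each other: in this class the two halves do not part; this step is of the half with the lower reaction energies. Three classes computed alike, in the order of their median reaction energies, each with that median and with the median of how far the bonds have come at its saddle points: an allylboration of an aldehyde, 67 steps: -36.4 kcal/mol, 38%; a [2+2] cycloaddition of two ketenes to a cyclobutane-1,3-dione, 68 steps: -27.8 kcal/mol, 39%; this step's class, 409 steps: -0.4 kcal/mol, 53%. Over the steps of this step's class the bond in C7-C4's place is the further along at the saddle point in 0 of every 100, the one in C3-O8's place in 100; in 0 the two are level or no call can be made; in this step C3-O8 is the further along. Eight of ten or more of the steps of this step's class keep within 3 points of its median; allow for as much on a next step of the class.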